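How does `O=C=CCl` add to `O=CC1CCC1` to give the four-membered ring of `O=C1O[C@H](C2CCC2)[C@H]1Cl`, and where on the way does the barrier lie?

Let us begin with what the drawings alone can tell us. In `O=[C:6]=[CH:8]Cl`, C8 carries the chlorine and one hydrogen and is doubly bonded to C6. C6 carries the only oxygen of that molecule through a second double bond. In `C1CC([CH:4]=[O:1])C1`, C4 carries one hydrogen and the cyclobutyl group and is doubly bonded to O1. The product keeps the chlorine on C8 and the cyclobutyl group on C4, and the oxygen outside the new ring stays on C6. Now compare the two sides of the reaction. Two bonds form: C8-C4 and C6-O1. C8-C6 drops to a single bond, and C4-O1 drops to a single bond as well.

Here is what a forecaster expected from these structures alone. The forecaster reasoned that C6 would be the electrophilic site, and it reasoned that the chlorine on C8 would make C6 still more electrophilic. It reasoned that O1 would be the most nucleophilic atom of the aldehyde. The forecaster concluded that C6-O1 should change first, since that bond would pair the best donor with the best acceptor. It expected C8 to swing in only then and close C8-C4 on the descent. The forecaster pictured a path in two stages through one saddle point. It judged that the transition state would be central overall. The forecaster reasoned that the chlorine would lower the barrier somewhat below what an uncatalysed addition of this kind would need.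

Now let us walk along the path from the reactant end to the product end, with one convention settled at the outset: the level is B3LYP-D3(BJ)/def2-SVP in the gas phase and the energies are given in electronic energy, unless something else is named; a barrier is counted from the complex of the two partners. The bond orders are of Wiberg's kind, in the IAO basis.

Start at the reactant end and keep your eye on the two new bonds.

1% into the stretch of the path in which the bonds change, the electronic energy at B3LYP-D3(BJ)/def2-SVP in the gas phase stands at 10.5 kcal/mol above the complex of the two partners; C8-C4 is 2.74 Å long (bond order 0.03), C6-O1 is 2.18 Å long (0.12).

Where does the transition state lie? The transition state comes at 28% of the stretch of the path in which the bonds change.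

Look at the same two bonds and the energy at that spot.

28% into the stretch of the path in which the bonds change, the electronic energy at B3LYP-D3(BJ)/def2-SVP in the gas phase stands at 18.7 kcal/mol above the complex of the two partners; C8-C4 is 2.45 Å long (bond order 0.25), C6-O1 is 1.66 Å long (0.54).

As to its place on the path, the blind forecast that the transition state would be central does not hold: judged by how far the bond changes have come, the transition state is early.

Now take the height of this saddle point. The climb to it amounts to an 18.7 kcal/mol barrier in electronic energy above the complex of the two partners at B3LYP-D3(BJ)/def2-SVP in the gas phase. Right beside it stands a 21.3 kcal/mol barrier in electronic energy above the complex of the two partners at ωB97M-V/def2-TZVP//B3LYP-D3(BJ)/def2-SVP in the gas phase.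

Set against the first of these two figures, the blind forecast of 27.0 kcal/mol for the barrier in electronic energy above the complex of the two partners at B3LYP-D3(BJ)/def2-SVP in the gas phase came out 8.3 kcal/mol too high.

Do the bonds change in one sweep or in two phases? The blind forecast that the path would run in two stages does not hold: along the path the bonds change in one stage.

On the question of sequence, the forecast that C6-O1 would change before C8-C4 along the path has the numbers leaning in its favour: they put C6-O1 ahead, though not by enough on every measure for a firm call.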